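A: Take the reactant `C=[C:3]([C:5](C)=[O:6])[CH3:9]` as drawn. C3 carries the methyl group C9, a terminal methylene carbon by a double bond, and the acyl carbon C5. C5 bears O6 as a carbonyl oxygen and a methyl group of its own.

B: And the product?

A: It is `C=[C:3]=[C:5](C)[O:6][CH3:9]`. The methyl group C9 sits on O6 there. C9-O6 forms and C9-C3 breaks. C5-C3 rises to a double bond, and C5-O6 drops to a single bond. C3 is then the middle carbon of two cumulated double bonds.

B: So the reacting atoms C9, C3, C5 and O6 make a ring of four at the saddle point. What would one expect from the structures alone?

A: The forecaster reasoned that a saturated carbon shifting across three atoms would be poorly matched electronically. It expected the methyl carbon to keep only partial bonds to both termini. The forecaster argued that the product should lie high, since a carbonyl double bond and the conjugation would be given up. It thought the cost should approach that of cleaving the bond from methyl to the unsaturated carbon, with scant help expected from the new bond.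

B: And the geometry?

A: The forecaster expected a late saddle point with a strongly stretched breaking bond. It reasoned that the new contact to oxygen would still be weak. The forecaster concluded that the breaking bond should be the further along of the two.

The energies are electronic energies at B3LYP-D3/TZVP in the gas phase, each side as the set optimised it: the energies and the saddle point come from the RGD1 data set, which assigned the saddle point to this reaction with a trained classifier and reports no path followed from it at a DFT level. Ours are the bond orders (Wiberg, IAO basis) and the IAO charges, at B3LYP-D3(BJ)/def2-SVP on the set's geometries.

B: What are the two distances in the four-membered ring?

A: The optimised saddle point has C9-O6 at 2.04 Å and C9-C3 at 2.39 Å at the transition state. On the forming contact, the forecast of 2.00 Å for C9-O6 is 0.04 Å shorter than the calculated value and counts as a hit. The forecast of 2.20 Å for C9-C3 is 0.19 Å shorter than the calculated value.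

B: How much bonding does C9 keep to either side?

A: The Wiberg analysis yields a bond order of 0.41 for C9-O6 and a bond order of 0.42 for C9-C3. As to the two changing bonds, the forecast that C9-C3 would be further along than C9-O6 at the transition state holds: at the transition state, C9-C3 is further along than C9-O6; by the shares of their change, 59% for C9-C3 and 43% for C9-O6.

B: And the overall position?

A: On average the two forming and breaking bonds stand at 51% of their change in bond order, and this is a central transition state.

B: How high is the climb?

A: The calculation finds a barrier above the reactant that comes to 99.4 kcal/mol. Concerning that height, the blind forecast of 100.0 kcal/mol for the barrier lies 0.6 kcal/mol over the calculated value and counts as a hit.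

B: How do the two sides compare?

A: The step has a 36.8 kcal/mol reaction energy.

B: And the way back?

A: For the reverse reaction the computed result is a reverse barrier above the product that comes to 62.6 kcal/mol.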